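`[Rh+2:4]<-1<-2<-3<-4(<-[c]5(C)[c]4([c]1(C)[c]2(C)[c-]35C)C)(<-[n:6]1c(-c2[cH:5]c(C)ccc2)c2c(cc1)[nH]c(c2)C(O)(C)C)[O:3]C(=[O:2])C(C)(C)C`

The organic partner, a pyridine ring fused to a pyrrole ring, sits on Rh4 through the pyridine-type nitrogen N6, and the pyridine carbon next to N6 carries a methyl-substituted aryl group: `[Rh+2:4]<-1<-2<-3<-4(<-[c]5(C)[c]4([c]1(C)[c]2(C)[c-]35C)C)(<-[n:6]1c(-c2[cH:5]c(C)ccc2)c2c(cc1)[nH]c(c2)C(O)(C)C)[O:3]C(=[O:2])C(C)(C)C>>[Rh+2:4]<-1<-2<-3<-4<-5([c:5]6c(C)cccc6-c6c7c(cc[n:6]65)[nH]c(C(C)(O)C)c7)(<-[c]5([c]1(C)[c-]4([c]2([c]53C)C)C)C)<-[O:3]=C(C(C)(C)C)[OH:2]`. In the starting complex Rh4 holds pentamethylcyclopentadienyl and pivalate. The pivalate reaches Rh4 through O3, with O2 as its outer oxygen, and C5 is the aryl carbon between the link to the pyridine and the methyl-bearing carbon. At the start C5 touches Rh4, although the drawing gives no bond. By the drawing, Rh4-C5 and H5-O2 form, and C5-H5 breaks. What happens here is a carbon-hydrogen cleavage at rhodium in which a bound carboxylate takes the hydrogen. The new ring runs through Rh4, N6, the pyridine carbon, the aryl carbon of the link and C5. The origin of geometries and energies is OrbMol v2, a neural network potential.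

The forecaster saw the structures, the kind of step and a remark on the starting form, and no number. It took the metal for a crowded, electron-poor cation and reasoned that, with C5 already touching Rh4, much of the cost of bringing the arene in was paid at the start, leaving the hydrogen transfer to the pendant O2 and the reorganisation of the chelate. The strongly basic pivalate, its charge poorly screened in the gas phase, seemed ready to pull H5 away, and the cationic metal seemed to acidify the bond from C5 to H5, both pointing to a modest barrier. Against this, the forecaster weighed the ring ligand and the tert-butyl group pressing on the methyl beside C5, and the biaryl twist that had to flatten somewhat to form the metallacycle, and so added a little to the usual low value. The strong metal-aryl bond of the product seemed roughly offset by the lost metal-carboxylate ion pairing and the methyl crowding, which suggested a step slightly downhill. The saddle point was pictured as roughly central, with the bond from Rh4 to C5 almost fully formed and the bond from C5 to H5 well stretched.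

The system is a cation with one charge, taken without a counterion. OrbMol v2 was fitted to ωB97M-V/def2-TZVPD; a small network trained at that level on like steps corrected its electronic energies. The barrier is counted from the form with a free carboxylate arm, not from the chelate. The zero is the first minimum, with gas-phase electronic energy. The step takes a climb of 7.7 kcal/mol to the saddle point. One starting conformer lies behind the barrier. The forecast of 11.0 kcal/mol for the barrier ended up 3.3 kcal/mol too high. The second minimum sits 4.6 kcal/mol below the first, and the forecast of -1.5 kcal/mol for the end minus the start came out 3.1 kcal/mol too high. The profile also holds a return barrier of 12.3 kcal/mol. Electronic energies contain no zero-point energy, and a hydrogen moves in this step.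

Rh4-C5 stands at 2.21 Å at the saddle, against 2.55 Å in the reactant form and 2.05 Å in the product form, and for Rh4-C5 in the transition state the forecast was 2.18 Å, 0.03 Å too short. In the reactant form C5-H5 is 1.10 Å, at the saddle point 1.36 Å, and the guess of 1.36 Å for C5-H5 in the transition state met the computed value. At the saddle point H5-O2 is 1.29 Å, in the product form 0.99 Å. At the saddle point the angle C5-H5-O2 comes to 167°. O3 stays on Rh4 throughout, ending as the carbonyl oxygen of pivalic acid. Rh4-O3 passes from 2.05 Å through 2.10 Å in the transition structure to 2.16 Å. At the transition state the angle N6-Rh4-C5 is 77°, in the product form 78°. At the saddle point the angle O3-Rh4-C5 comes to 100°.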